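A: On both sides of the step the quinoline dione stays whole, with its phenyl group on the pyridine ring and its amino nitrogen on the quinone ring. Here is the step, a copper hydride holding an allylamino phenylquinoline dione by its alkene: `[CuH:3]<-1(<-[CH2:2]=[CH:1]1CNC1C(=O)c2c(C(=O)C=1)nc(cc2)-c1ccccc1)<-[C]1N(C=CN1c1c(cccc1C)C)c1c(C)cccc1C>>[Cu:3]([CH2:2][CH2:1]CNC1C(=O)c2c(C(=O)C=1)nc(-c1ccccc1)cc2)<-[C]1N(c2c(cccc2C)C)C=CN1c1c(C)cccc1C`.

B: What happens here is the shift of a hydride from copper to the inner carbon of a bound alkene.

A: What do the marks on copper stand for?

B: An arrow in the drawing marks a ligand atom that lends electrons to the metal, and arrows from neighbouring carbons stand together for one side-on hold.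

A: Tell me the footing of this calculation.

B: OrbMol v2 (a neural network potential) produced coordinates and energies; the potential was trained to reproduce ωB97M-V/def2-TZVPD, and a small network, taught at that level on copper hydride insertions that leave copper on the inner carbon and on like steps at other metals, but on none that leave copper on the end carbon, corrected both geometries and energies.

A: What else sits on the metal?

B: At the start Cu3 bears a dixylyl imidazolylidene carbene.

A: Which atoms move?

B: As drawn, C1-H3 forms, and Cu3-H3 and Cu3-C1 break. Cu3 keeps C2, which ends as the head of a saturated three-carbon arm running to the amino nitrogen.

A: Now what the drawing leaves open. Which spin state does the complex have?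

B: The complex was taken as a singlet throughout.

A: Does the alkene also take the hydride the other way round?

B: The direction of addition was set by the drawing and not found by the calculation, and the direction with Cu3 on C1 is not told here.

A: The quinone ring has its own carbonyl groups and its own alkene. Did anyone try those?

B: No other reactive group of the molecule was tried.

A: Now the shape, beginning with the metal.

B: In the first minimum Cu3-H3 is 1.58 Å, at the transition state 1.66 Å. Cu3-C1 is 2.06 Å in the first minimum and 2.11 Å at the saddle point.

A: And the alkene?

B: C1-C2 is 1.38 Å in the first minimum and 1.43 Å in the transition structure.

A: How far has the new bond come?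

B: C1-H3 measures 1.59 Å at the saddle point.

A: What about the second minimum?

B: No bond lengths are given for the end, as too few were checked.

A: Then the energies.

B: The scale is gas-phase electronic energy, from the starting minimum. The step takes a climb of 13.9 kcal/mol to the saddle point. A single starting conformer lies behind the barrier.

A: Where does it end up?

B: The end lies 20.0 kcal/mol below the start.

A: What do these figures leave out?

B: The electronic energies hold no zero-point energy, while a hydrogen moves in this step.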